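Student: Which of these two molecules gives electrons to the other, and how high is the climb?

Tutor: Let us begin with the frontier orbitals of the two molecules in `C[Si](C)(C)O/[CH:8]=[CH:6]/[CH:9]=[CH2:2].FC[CH:3]=[O:4]>>C[Si](C)(C)O[C@@H:8]1[CH:6]=[CH:9][CH2:2][O:4][C@@H:3]1CF`. Partner A is `[CH2:2]=[CH:9]/[CH:6]=[CH:8]/O[Si](C)(C)C`, which bears C2, C6, C8 and C9, and partner B is `[O:4]=[CH:3]CF`, which bears C3 and O4. Partner A brings the HOMO of partner A at -5.7 eV at B3LYP-D3(BJ)/def2-SVP and the LUMO of partner A at -0.5 eV at B3LYP-D3(BJ)/def2-SVP. Partner B brings the HOMO of partner B at -7.5 eV at B3LYP-D3(BJ)/def2-SVP and the LUMO of partner B at -1.3 eV at B3LYP-D3(BJ)/def2-SVP. Two pairings are open: which of them has the narrower gap? The gap from the HOMO of partner A to the LUMO of partner B at B3LYP-D3(BJ)/def2-SVP, 4.4 eV, is smaller than the gap from the HOMO of partner B to the LUMO of partner A at B3LYP-D3(BJ)/def2-SVP, 7.0 eV.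

The step drawn here, read from left to right, is a hetero-Diels-Alder reaction of a diene with a heterodienophile.

Now read the drawing atom by atom. C8 carries the silyl ether oxygen, and C3 carries the fluoromethyl group; these two carbons join as C8-C3 forms. At the other side, C2, the methylene end of partner A, takes up O4 as C2-O4 forms. C8-C6, C9-C2 and C3-O4 each drop to a single bond, and C6-C9 rises to a double bond. The product holds a six-membered ring. Do the two new bonds grow in one movement, or does one of them run ahead?

Go to the transition state, where the reacting atoms form a ring of six atoms and the shape is endo. The optimised structure has C8-C3 at 2.05 Å and C2-O4 at 1.95 Å at the transition state. For comparison, the finished ring has a C8-C3 distance of 1.54 Å at the product end of the path and a C2-O4 distance of 1.42 Å. How far has each bond come? Charges are IAO charges and bond orders are Wiberg bond orders in the IAO basis, at B3LYP-D3(BJ)/def2-SVP. The bond order of C8-C3 at the transition state, 0.45, and that of C2-O4, 0.42, are about the same, and on average the two forming bonds stand at 45% of their change in bond order at the transition state. Along the path C8-C3 and C2-O4 change together, and the path runs in one stage. This is a central transition state.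

Back to your first question: where do the electrons go? Partner A has given up 0.23 e of charge at the transition state, and partner B has taken up 0.23 e of charge at the transition state. C3 carries 0.26 e on C3 at the reactant end of the path and 0.11 e on C3 at the transition state.

Now the energies, and your second question. Unless something else is named, barriers are counted from the separated molecules and given in electronic energy, in the gas phase, at ωB97M-V/def2-TZVP//B3LYP-D3(BJ)/def2-SVP. For this step the calculation gives a 26.0 kcal/mol barrier at ωB97M-V/def2-TZVP//B3LYP-D3(BJ)/def2-SVP in the gas phase, in electronic energy, above the separated molecules. What does it cost to bend each partner into shape? The electronic distortion energy of partner B at B3LYP-D3(BJ)/def2-SVP in the gas phase, 15.6 kcal/mol, is smaller than that of partner A, 30.7 kcal/mol. Against that cost stands an electronic interaction energy of -28.6 kcal/mol between the two distorted partners at the transition state at B3LYP-D3(BJ)/def2-SVP in the gas phase. And where does the step end? It ends with a reaction energy of -24.2 kcal/mol at ωB97M-V/def2-TZVP//B3LYP-D3(BJ)/def2-SVP in the gas phase, in electronic energy, between the separate, relaxed molecules of the two sides.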